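A: Here is the molecule: `[C@H]1(O)[C@@H](O)[C@H](n2c3[c:6]([c:2]([cH:4]2)-[c:11]2[c:9]([N+:7]([O-])=[O:1])ccc[cH:5]2)c([CH3:10])ncn3)O[C@@H]1CO`. The moving part is the bond C2-C11, with C2 in the five-membered ring of a fused bicycle and C11 in a benzene ring. What sits beside it?

B: Around C2-C11, C9 bears a nitro group, C5 bears a hydrogen, C6 belongs to a fused ring and C4 bears a hydrogen. The methyl group stands on the ring carbon bonded to C6, and the sugar hangs from the nitrogen of the five-membered ring.

A: And the motion?

B: No bond forms or breaks: this is the passage of two linked aromatic rings through one plane. Going through the plane brings C6 past C5 and C4 past C9.

A: What supplied the figures?

B: The energies and coordinates were obtained with a neural network potential named OrbMol v2.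

A: The forecast came earlier, from the drawing and the motion alone. The forecaster judged that the methyl and the nitro group forced the rings well out of conjugation at the start, while weak conjugation and a mild attraction between a nitro oxygen and the other ring held the twist short of a right angle. This passage looked like the easier of the possible ones, because each large group met only a hydrogen, the nitro group meeting H4 and the methyl meeting H5. Both contacts still had to be passed at once, and H5 sliding past the methyl seemed the harder of them. Relief was expected from the five-membered ring splaying its outer bonds, from the nitro group rotating and bending away, and from the methyl rotating and leaning outward. The sugar seemed too distant to matter, and the conjugation lost at the start promised a small electronic gain in the flat form. The forecaster then added a larger share for the methyl contact to a smaller share for the nitro contact and arrived at a barrier.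

B: The potential imitates ωB97M-V/def2-TZVPD. The twist about C2-C11 passes from about 90° through 4° at the top to about 85°.

A: How did the forecast for the start fare?

B: The guess for the twist at the start, 68°, lay about 22° too narrow.

A: What does the bond itself do?

B: C2-C11 is 1.48 Å at all three points. The torsion angle C6-C2-C11-C9 is -172° at the top. The angle C2-C11-C9 passes from 123° at the outset to 125° at the top and to 124° at the finish.

A: Which contacts mark the passage?

B: At the top, where C6 meets C5, H10···H5 is down to 1.94 Å. On the edge where C4 faces C9, the closest contact at the top is H4···N7 at 2.22 Å.

A: What happens to the nitro group?

B: The group joined through C9-N7 turns as well.

A: What does the climb cost?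

B: Gas-phase electronic energy is meant, counted from the starting form, save where noted. The calculation returns a barrier of 11.9 kcal/mol in electronic energy. A single starting conformer stands behind the barrier. Thermal terms then turn this into 13.5 kcal/mol as the free energy of activation at 298 K (low modes treated after Grimme).

A: How do the two ends compare?

B: The end minus the start comes to 0.4 kcal/mol in electronic energy, and the two count as level. In free energy at 298 K the end lies at 0.4 kcal/mol against the start.

A: And the forecast of the barrier?

B: On the barrier in electronic energy the forecaster said 14.0 kcal/mol, which is 2.1 kcal/mol too high.

A: Did the study cover every passage?

B: A second flat form, C6 beside C9, was left out.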